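What barrier does the step `C=C[N:4]=[N+:3]=[N-:6].c1coc([C:7]#[CH:1])n1>>C=C[n:4]1[n:3][n:6][c:7](-c2ncco2)[cH:1]1` have, and how far does that number differ from level to level?

Two bonds have to be made, N4-C1 and N6-C7, and no bond has to be broken. In the azide, N4 carries the vinyl group, N3 stands in the middle with a formal positive charge, and N6 is the end atom with a formal negative charge. In the alkyne, C1 carries the hydrogen and C7 carries the oxazole ring. The two new bonds join the ends of these two chains, so N4, N3, N6, C7 and C1 close into a ring of five atoms in the product, and no formal charge is left there. The step drawn here, read from left to right, is a 1,3-dipolar cycloaddition of an azide to an alkyne.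

At the saddle point the reacting atoms form a ring of five atoms. That saddle point and the minima on both sides were optimised at B3LYP-D3(BJ)/def2-SVP, and every other level here is a single point on those geometries. Two questions are open. How high is the barrier at each level? And how far does each level stand from the geometry's own?

The setting, unless another is named: electronic energy, B3LYP-D3(BJ)/def2-SVP, the gas phase; a barrier is measured from the separated molecules. The calculation starts from a barrier of 14.4 kcal/mol above the separated molecules, in electronic energy at B3LYP-D3(BJ)/def2-SVP in the gas phase. The first single point brings a barrier of 19.1 kcal/mol above the separated molecules, in electronic energy at B3LYP/def2-SVP//B3LYP-D3(BJ)/def2-SVP in the gas phase. A second functional in that basis set brings a barrier of 18.3 kcal/mol above the separated molecules, in electronic energy at ωB97X-D/def2-SVP//B3LYP-D3(BJ)/def2-SVP in the gas phase. Two remaining single points use another basis set. One of them yields a barrier of 22.4 kcal/mol above the separated molecules, in electronic energy at M06-2X/def2-TZVP//B3LYP-D3(BJ)/def2-SVP in the gas phase. The other yields a barrier of 20.0 kcal/mol above the separated molecules, in electronic energy at ωB97M-V/def2-TZVP//B3LYP-D3(BJ)/def2-SVP in the gas phase.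

Now the reaction energies, taken in the same order. The geometry's own level yields a reaction energy of -74.9 kcal/mol between the separate, relaxed molecules of the two sides, in electronic energy at B3LYP-D3(BJ)/def2-SVP in the gas phase. The first single point gives a reaction energy of -70.0 kcal/mol between the separate, relaxed molecules of the two sides, in electronic energy at B3LYP/def2-SVP//B3LYP-D3(BJ)/def2-SVP in the gas phase. Next comes a reaction energy of -81.8 kcal/mol between the separate, relaxed molecules of the two sides, in electronic energy at ωB97X-D/def2-SVP//B3LYP-D3(BJ)/def2-SVP in the gas phase. The remaining two are a reaction energy of -72.9 kcal/mol between the separate, relaxed molecules of the two sides, in electronic energy at M06-2X/def2-TZVP//B3LYP-D3(BJ)/def2-SVP in the gas phase and a reaction energy of -76.0 kcal/mol between the separate, relaxed molecules of the two sides, in electronic energy at ωB97M-V/def2-TZVP//B3LYP-D3(BJ)/def2-SVP in the gas phase.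

What remains is the second question, for the barrier. As for the dispersion term, at B3LYP-D3(BJ)/def2-SVP, in electronic energy, the D3(BJ) dispersion term lowers the barrier, counted from the separated molecules, by 4.7 kcal/mol. For the second functional in the first basis set, set against B3LYP-D3(BJ)/def2-SVP, ωB97X-D/def2-SVP//B3LYP-D3(BJ)/def2-SVP raises the barrier, counted from the separated molecules, by 3.9 kcal/mol, both in electronic energy in the gas phase. In the other basis set, set against B3LYP-D3(BJ)/def2-SVP, M06-2X/def2-TZVP//B3LYP-D3(BJ)/def2-SVP raises the barrier, counted from the separated molecules, by 8.0 kcal/mol, both in electronic energy in the gas phase. For the last level, set against B3LYP-D3(BJ)/def2-SVP, ωB97M-V/def2-TZVP//B3LYP-D3(BJ)/def2-SVP raises the barrier, counted from the separated molecules, by 5.6 kcal/mol, both in electronic energy in the gas phase.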